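The groups at the reacting atoms can be read from the reaction as drawn: `CC[N+:2](=[CH2:5])[O-:4].CCC[C:6]#[N:9]>>CCC[C:6]1=[N:9][CH2:5][N:2](CC)[O:4]1`. The step drawn here, read from left to right, is a 1,3-dipolar cycloaddition of a nitrone to a nitrile.

In the nitrone, N2 carries an ethyl group and the formal positive charge. A double bond joins N2 to C5, a methylene end with two hydrogens and no other substituent. A single bond joins N2 to O4, a terminal oxygen that carries the formal negative charge and no further group. In the nitrile, C6 is the carbon of the cyano group and bears an unbranched propyl group, while N9, at the far end of the triple bond, bears no substituent at all. Neither C6 nor N9 carries a formal charge.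

The drawn pairing joins the methylene end of the nitrone to the nitrogen of the cyano group and the oxygen of the nitrone to its carbon. C5-N9 forms and O4-C6 forms, and each of these two new bonds links an atom of one molecule to an atom of the other. C5-N2 drops to a single bond, and N9-C6 drops to a double bond. N2 takes up no new bond. At the saddle point the reacting atoms C5, N2, O4, C6 and N9 form a ring of five atoms.

The product is a neutral five-membered ring closed by the two new bonds. C6 now bears O4, the propyl group and a double bond to N9; C5 is a ring methylene between N2 and N9; N2 retains its ethyl group, and no atom carries a formal charge.

The geometries come from B3LYP-D3(BJ)/def2-SVP; the barriers, electronic energies in the gas phase, count from the separated molecules. At B3LYP/def2-SVP this step's barrier is 15.9 kcal/mol, at B3LYP-D3(BJ)/def2-SVP 10.6 kcal/mol: a move by -5.3 kcal/mol. For that change the class's median is -6.4 kcal/mol over 49 steps computed alike; eight of ten lie between -7.1 kcal/mol and -5.6 kcal/mol; this step lies over the upper end of that span. For a next step of this class computed alike: add the class's median to the barrier at B3LYP/def2-SVP and allow for 0.8 kcal/mol: in eight of ten or more of these steps the sum lay that near the barrier at B3LYP-D3(BJ)/def2-SVP. On this step itself 15.9 kcal/mol with the median added gives 9.5 kcal/mol, 1.1 kcal/mol from the 10.6 kcal/mol at B3LYP-D3(BJ)/def2-SVP: outside that allowance; taken as it is, the barrier at B3LYP/def2-SVP misses that at B3LYP-D3(BJ)/def2-SVP by 5.3 kcal/mol; this step is one of the 49 steps counted.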